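The forecaster thought at once that these two molecules should suit each other well. As drawn, from left to right, this step is a 1,3-dipolar cycloaddition of an azomethine ylide to an alkene. Partner A is `[CH2-:5]/[N+:3](C)=[CH:2]\C(C)=O`, which bears C2, N3 and C5, and partner B is `N#C/[CH:9]=[CH:1]/C#N`, which bears C1 and C9.

Note to self: keep the atoms straight. C2 carries the acetyl group, C5 is a bare methylene, and N3 stands between them with a methyl group and a formal positive charge. C1 and C9 each carry one cyano group. C2-C9 and C5-C1 form, and C9-C1 and C2-N3 each drop to a single bond. The drawn product holds a five-membered ring with one nitrogen in it.

The forecaster pictured partner A as an electron-rich dipole and partner B as an alkene that its two cyano groups should make strongly electron-poor. Donation from partner A into partner B was thought to be the main interaction, and the forecaster argued that this match should lower the barrier. The forecaster judged C5 to be the more nucleophilic end of partner A. The acetyl group on C2 should pull electron density out of that end, and the forecaster reasoned that this group should raise the barrier somewhat. The forecaster expected C5-C1 to be the shorter of the forming bonds at the transition state, with C2-C9 clearly the longer one. The forecaster reasoned that a strongly exothermic ring closure should put the transition state early. Then the forecaster guessed a figure for the barrier above the complex of the two partners.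

Now the computed path. In the calculation, the path has a single stage. The optimised saddle point has C2-C9 at 2.50 Å at the transition state. The forecast of 2.50 Å for C2-C9 came out exactly right, which counts as a hit. On the other forming bond, the computed geometry has C5-C1 at 2.24 Å. The forecast of 2.20 Å for C5-C1 came out 0.04 Å too short, which counts as a hit. The path ends with C2-C9 at 1.56 Å at the product end of the path and C5-C1 at 1.58 Å.

Bond orders come next. Bond orders are Wiberg bond orders in the IAO basis and charges are IAO charges, at B3LYP-D3(BJ)/def2-SVP. The forming bonds stand at a C2-C9 bond order of 0.25 at the transition state and a C5-C1 bond order of 0.34. Among the bonds already present, the calculation has a C9-C1 bond order of 1.41 and a C5-N3 bond order of 1.36. C2-C9 has covered 20% of the way to its product bond order, and C5-C1 has covered 31% of the way to its product bond order. The two forming bonds have made 26% of their change in bond order on average, with a synchronicity of 0.79 at the transition state. The blind forecast that the transition state would be early holds: the saddle point is early.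

Charge has moved as well: partner A has given up 0.29 e of charge at the transition state, and partner B has taken up 0.29 e of charge at the transition state.

The energy side remains. What follows is electronic energy at ωB97M-V/def2-TZVP on geometries from B3LYP-D3(BJ)/def2-SVP in the gas phase wherever nothing else is named, with each barrier counted from the complex of the two partners. For the frontier orbitals of the separate partners, the gap from the HOMO of partner A to the LUMO of partner B at B3LYP-D3(BJ)/def2-SVP, 2.0 eV, is smaller than the gap from the HOMO of partner B to the LUMO of partner A at B3LYP-D3(BJ)/def2-SVP, 7.3 eV. Reaching the saddle point asks for 9.5 kcal/mol of electronic energy to distort partner A into its transition-state shape at B3LYP-D3(BJ)/def2-SVP in the gas phase. Partner B asks for 8.1 kcal/mol of electronic energy to distort partner B into its transition-state shape at B3LYP-D3(BJ)/def2-SVP in the gas phase. Against these stands an electronic interaction energy of -27.2 kcal/mol between the two distorted partners at the transition state at B3LYP-D3(BJ)/def2-SVP in the gas phase. Across the whole path the calculation has a -45.6 kcal/mol reaction energy in electronic energy between the minima at the two ends of the path at ωB97M-V/def2-TZVP//B3LYP-D3(BJ)/def2-SVP in the gas phase. Last comes the height of the saddle point, where the computed profile shows a barrier of 3.9 kcal/mol in electronic energy above the complex of the two partners at ωB97M-V/def2-TZVP//B3LYP-D3(BJ)/def2-SVP in the gas phase. The blind forecast of 9.0 kcal/mol for the barrier in electronic energy above the complex of the two partners at ωB97M-V/def2-TZVP//B3LYP-D3(BJ)/def2-SVP in the gas phase came out 5.1 kcal/mol too high.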